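`CC(=O)N[C@@H]1C[C@H:5]2[CH:2]=[CH:3][C@@H:8]1[C:1](=O)[O:4]2>>O=[C:1]=[O:4].CC(=O)N[C@@H]1C[CH:5]=[CH:2][CH:3]=[CH:8]1`

`O=[C:1]1[C@H:8]2[C@@H](c3ccc(C(F)(F)F)cc3)C[C@H:5]([CH:2]=[CH:3]2)[O:4]1>>O=[C:1]=[O:4].FC(F)(F)c1ccc([C@H]2C[CH:5]=[CH:2][CH:3]=[CH:8]2)cc1`

Read from left to right, both reactions drawn here are of one class: each is a retro-Diels-Alder loss of carbon dioxide from the bicyclic adduct of a 2-pyrone and an alkene.

The single change between the two structures lies on one ring carbon: in the acetamido member it carries an acetamido group, attached through nitrogen, and in the 4-(trifluoromethyl)phenyl member it carries a 4-(trifluoromethyl)phenyl group, attached through a ring carbon of the arene. The rest of the two reactants is drawn alike. Each is a bicyclic lactone with the bridgehead carbons C5 and C8, joined by three bridges of two atoms. One bridge is the alkene unit, with C2 bonded to C5 and C3 bonded to C8. The second is the lactone unit, with carbonyl carbon C1 bonded to C8 and ring oxygen O4 bonded to C5. The third holds the substituted carbon, bonded to C8, and a methylene, bonded to C5. In both reactions two bonds break, C8-C1 and C5-O4, and no bond forms between atoms that were unconnected in the reactant. C8-C3 and C2-C5 each rise to a double bond, C3-C2 drops to a single bond, and O4-C1 rises to a double bond. The changed group stands on no atom that loses a bond: its carbon lies directly next to C8 and two bonds from C5. C1 leaves with its carbonyl oxygen and O4 as carbon dioxide. The other product is a cyclohexadiene, with the changed group on the saturated ring carbon next to C8.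

The geometries come from B3LYP-D3(BJ)/def2-SVP for both kinds of energy, the harmonic frequencies from the same level; the numbers compared are barriers at B3LYP-D3(BJ)/def2-SVP in the gas phase; no lower barrier is named where the two lie within 1.0 kcal/mol; both members' barriers are counted from the reactant at its lowest located minimum; 298.15 K and 1 atm, ideal gas, are the conditions of the free energies. The acetamido member's barrier stands at 29.6 kcal/mol and the 4-(trifluoromethyl)phenyl member's at 31.8 kcal/mol in electronic energy, a gap of 2.2 kcal/mol with the acetamido member as the lower. In free energy the barrier is 26.9 kcal/mol for the acetamido member and 28.5 kcal/mol for the 4-(trifluoromethyl)phenyl member: the acetamido member has the lower barrier, by 1.6 kcal/mol. Between electronic energy and free energy the two barriers move by -2.7 kcal/mol (the acetamido member) and -3.3 kcal/mol (the 4-(trifluoromethyl)phenyl member); the gap between the two, counted as the 4-(trifluoromethyl)phenyl member's barrier less the acetamido member's, changes from +2.2 kcal/mol to +1.6 kcal/mol, by 0.6 kcal/mol. Over 115 counted pairs, made of 117 reactions of this class, the same change of the kind of energy moves a barrier by 3.1 kcal/mol in the median and a pair's gap by 0.2 kcal/mol, sizes without sign; eight of ten gaps move by 0.3 kcal/mol or less; the order that is called in electronic energy, in 26 pairs, stands in free energy in 21, is turned round in none and is too close to call in 5; the class's count takes in this pair too. If a further pair of this class is in question, carry the gap over from electronic energy to free energy unchanged and allow 0.3 kcal/mol, which covers eight cases of ten; a barrier by itself moves by 3.1 kcal/mol in the median, at least twice as far as a gap (0.2 kcal/mol); how true the harmonic treatment is lies outside these numbers. Here the gap moves by 0.6 kcal/mol, which is beyond the allowance of 0.3 kcal/mol; the acetamido member has the lower barrier in electronic energy and in free energy alike: the order holds.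

How often such an estimate holds was counted on some computed cases of the class; for further cases it may hold less often.

On the same geometries the more reliable ωB97M-V/def2-TZVP gives electronic barriers of 36.6 kcal/mol for the acetamido member and 38.7 kcal/mol for the 4-(trifluoromethyl)phenyl member.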